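`C[C:8](=[S:4])[O:6][c:9]1cccc(-c2cccc(C#N)c2)c1`

The bonds to make and break are C9-S4 and C9-O6, in this reaction: `C[C:8](=[S:4])[O:6][c:9]1cccc(-c2cccc(C#N)c2)c1>>C[C:8]([S:4][c:9]1cccc(-c2cccc(C#N)c2)c1)=[O:6]`. The step drawn here, read from left to right, is a 1,3 shift of an aryl group from oxygen to sulfur in O-aryl thiono compounds.

The molecule on the left, `C[C:8](=[S:4])[O:6][c:9]1cccc(-c2cccc(C#N)c2)c1`, is a thiono ester. Its central carbon, C8, carries a methyl group, a double bond to S4 and a single bond to O6. O6 is bonded in turn to the ring carbon C9, and S4 has C8 as its only partner. The molecule on the right, `C[C:8](=[O:6])[S:4][c:9]1cccc(-c2cccc(C#N)c2)c1`, is a thioester made of the same atoms. Here C8 carries the methyl group, a double bond to O6 and a single bond to S4. S4 is bonded in turn to C9, and O6 has C8 as its only partner.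

C9-S4 forms, a new bond between ring carbon and sulfur. C9-O6 breaks, and C9 passes from O6 to S4. In the same step, O6-C8 rises to a double bond and C8-S4 drops to a single bond.

C9 is an aromatic carbon with no hydrogen of its own, and each of its two ring neighbours carries one hydrogen. The aryl group that moves consists of two benzene rings joined by a single carbon-carbon bond. That link sits meta to C9 on its ring. The other ring carries a cyano group, meta to the link.

The geometries come from B3LYP-D3(BJ)/def2-SVP and stay the same at both levels; a reaction energy is the difference between the reactant and the product, each at its lowest located minimum; electronic energies in the gas phase are used throughout. From B3LYP-D3(BJ)/def2-SVP to B3LYP-D3(BJ)/def2-TZVP this step's reaction energy goes from -11.4 kcal/mol to -13.8 kcal/mol: the reaction energy shifts by -2.4 kcal/mol. Among the 253 steps counted for this class, the median shift is -2.4 kcal/mol and eight of ten fall between -2.9 kcal/mol and -2.2 kcal/mol; among those counted, this step lies inside that span. For a further step in this class, its reaction energy at B3LYP-D3(BJ)/def2-SVP less 2.4 kcal/mol stands for the one at B3LYP-D3(BJ)/def2-TZVP, allowing 0.5 kcal/mol, as far as that span reaches from the median; the margin is on the shift between the two levels alone, not on how accurate either level is. On this step -11.4 kcal/mol less 2.4 kcal/mol gives -13.8 kcal/mol, which is the value computed at B3LYP-D3(BJ)/def2-TZVP to the tenth; the rule aside, 2.4 kcal/mol separates the value at B3LYP-D3(BJ)/def2-SVP from the value at B3LYP-D3(BJ)/def2-TZVP.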